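`CC(=O)c1cccc([C:2]#[N+:9][S-:7])c1.Cl[C:8]#[CH:4]`

C2 is the carbon that carries the benzene ring, and that ring also has an acetyl group, meta to the point where C2 is attached. As drawn, C2 is joined to N9 by a triple bond, N9 carries a formal plus charge, and S7 sits on N9 with a formal minus charge. The reacting end of this molecule is a run of three atoms: C2, N9 and S7. The other partner has two carbons joined by a triple bond, with chlorine on C8 and hydrogen on C4.

The step as drawn is `CC(=O)c1cccc([C:2]#[N+:9][S-:7])c1.Cl[C:8]#[CH:4]>>CC(=O)c1cccc(-[c:2]2[n:9][s:7][c:8](Cl)[cH:4]2)c1`. As drawn, from left to right, this step is a 1,3-dipolar cycloaddition of a nitrile sulfide to an alkyne.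

Reading from left to right, C2 ends up bonded to C4, the carbon with the hydrogen, and S7 ends up bonded to C8, the carbon with the chlorine. The new bonds are C2-C4 and S7-C8. The product as drawn has a five-membered ring. Walk round it from C2 and you pass N9, S7, C8, C4 and then C2 again. The chlorine stays on C8, the hydrogen stays on C4, and the benzene ring with its acetyl group stays on C2. C2-N9 is drawn as a triple bond on the left, and C4-C8 as well; on the right each of them sits inside the ring.

What I want from the calculation is the height of the climb, where its top lies, and how the two new bonds stand there. Unless something else is named, an energy here is an electronic energy at B3LYP-D3(BJ)/def2-SVP in the gas phase, and a barrier is counted from the complex of the two partners. Bond orders are Wiberg bond orders in the IAO basis.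

How high is the climb? The climb comes out as a barrier of 15.1 kcal/mol in electronic energy above the complex of the two partners at B3LYP-D3(BJ)/def2-SVP in the gas phase. Beside it stands a barrier of 16.9 kcal/mol in electronic energy above the complex of the two partners at ωB97M-V/def2-TZVP//B3LYP-D3(BJ)/def2-SVP in the gas phase.

Where does the transition state lie? The transition state lies at 21% of the stretch of the path in which the bonds change. The atoms to watch at that spot are C2, C4, S7 and C8. At 21% of the stretch of the path in which the bonds change the electronic energy at B3LYP-D3(BJ)/def2-SVP in the gas phase is 15.1 kcal/mol above the complex of the two partners, with C2-C4 at 2.32 Å (bond order 0.22), S7-C8 at 2.79 Å (0.20). How far have the bond changes come there? Judged by how far the bond changes have come, the transition state is early. Along the path the bonds change in one stage.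

Stay with C2-C4 and S7-C8 for a second look. At 98% of the stretch of the path in which the bonds change the electronic energy at B3LYP-D3(BJ)/def2-SVP in the gas phase is 66.5 kcal/mol below the complex of the two partners, with C2-C4 at 1.48 Å (bond order 1.18), S7-C8 at 1.90 Å (1.06). At 98% of that stretch the path is not yet at its end: the energy there lies 12.1 kcal/mol above the minimum at the product end of the path. The calculation gives a reaction energy in electronic energy between the minima at the two ends of the path at B3LYP-D3(BJ)/def2-SVP in the gas phase that comes to -78.6 kcal/mol. On the same geometries the more reliable ωB97M-V/def2-TZVP gives this step a reaction energy of -87.3 kcal/mol.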